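`C/[CH:9]=[C:1](\O)[C:5](=O)[CH:4]=O`

Let us draw the ring in which everything happens: C1, C9, C5 and C4, four reacting atoms closing on one another at the transition state. We write the reactant as `C/[CH:9]=[C:1](\O)[C:5](=O)[CH:4]=O`. C9 carries the methyl group and is double-bonded to C1. C1 bears the hydroxyl group and is attached to the ketone carbon C5. C5 in turn holds the aldehyde carbon C4.

Now the product, `C[C@@H:9]1[C:5](=O)[C@@:1]1(O)[CH:4]=O`. It has a three-membered ring made of C9, C5 and C1, with the ketone oxygen still on C5. The aldehyde group now hangs on C1, next to the hydroxyl group.

We read the changes off the two drawings. C5-C9 forms, and that closes the small ring. C1-C4 forms, which puts the aldehyde carbon on its new neighbour. C5-C4 breaks, so the aldehyde carbon leaves the ketone carbon. C1-C9 drops to a single bond. In short, a ring closure and a shift of the formyl group from one carbon to the next are written into a single arrow.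

What do we want to know? Do the two new bonds arise side by side, or one and then the other? Where along the way does the energy reach its top? How high is that top? We leave these open and walk the path.

Two conventions come before any number. On the language of bonding, by bond order is meant the Wiberg bond order in the IAO basis. On the energies, energies are given in electronic energy at B3LYP-D3(BJ)/def2-SVP in the gas phase, unless something else is named, and a barrier is counted from the minimum at the reactant end of the path.

We stop on the way up and look at all three bonds of the ring at once, asking how close C9 stands to C5, and whether C4 still sits on C5. In the calculation, 24% into the stretch of the path in which the bonds change, the electronic energy at B3LYP-D3(BJ)/def2-SVP in the gas phase stands at 64.6 kcal/mol above the minimum at the reactant end of the path; C5-C9 is 1.84 Å long (bond order 0.37), C1-C4 is 2.29 Å long (0.07), C5-C4 is 1.54 Å long (0.87).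

Next we ask for the top itself. On the computed path, the transition state comes at 44% of the stretch of the path in which the bonds change. The climb to it comes out as a barrier in electronic energy above the minimum at the reactant end of the path at B3LYP-D3(BJ)/def2-SVP in the gas phase that comes to 77.3 kcal/mol. A single-point energy on the same geometries yields a barrier in electronic energy above the minimum at the reactant end of the path at ωB97M-V/def2-TZVP//B3LYP-D3(BJ)/def2-SVP in the gas phase that comes to 77.4 kcal/mol.

Beyond the top, the thing to watch is the aldehyde carbon: where does C4 stand between its old partner and its new one, and what has the small ring become? Close to the product end, 99% into the stretch of the path in which the bonds change, the electronic energy at B3LYP-D3(BJ)/def2-SVP in the gas phase stands at 36.5 kcal/mol above the minimum at the reactant end of the path; C5-C9 is 1.48 Å long (bond order 0.96), C1-C4 is 1.56 Å long (0.92), C5-C4 is 2.23 Å long (0.05).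

That leaves the question of sequence for the two new bonds, and here the computed bond orders speak: along the path C5-C9 changes before C1-C4.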